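Both partners have their reacting atoms in plain view in the drawing. In the azide `N#CC[N:1]=[N+:3]=[N-:2]` a cyanomethyl group sits on N1, N3 is the central nitrogen and N2 is the terminal nitrogen, which bears no substituent. In the alkene `N#C[CH:8]=[CH2:5]` a cyano group sits on C8, while C5 is the unsubstituted methylene end. Two bonds form in each case, one at N1 and one at N2, and a ring of five atoms closes, but the alkene can be taken up in two orientations. On the substituted carbon at terminal nitrogen path, `N#CC[N:1]=[N+:3]=[N-:2].N#C[CH:8]=[CH2:5]>>N#CC[N:1]1[N:3]=[N:2][C@@H:8](C#N)[CH2:5]1`, N1-C5 forms and N2-C8 forms. The product `N#CC[N:1]1[CH2:5][C@H:8](C#N)[N:2]=[N:3]1` has C8, with its cyano group, bonded to N2. On the substituted carbon at substituted nitrogen path, `N#CC[N:1]=[N+:3]=[N-:2].N#C[CH:8]=[CH2:5]>>N#CC[N:1]1[N:3]=[N:2][CH2:5][C@H:8]1C#N`, N1-C8 forms and N2-C5 forms. The product `N#CC[N:1]1[N:3]=[N:2][CH2:5][C@H:8]1C#N` has C8 bonded to N1, and the ring carbon with the cyano group stands next to the nitrogen with the cyanomethyl group. On both paths C5-C8 drops to a single bond and N1-N3 drops to a single bond.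

Which orientation should have the lower barrier? The forecaster reasoned that the filled orbital of the azide would donate into the empty orbital of the alkene. The forecaster mistook N2 for the nucleophilic end, which in an azide is the substituted nitrogen, N1. It reasoned that the cyano group on C8 would pull the weight of the empty orbital onto C5. On that view of the azide, the best orbital match should then put N2 on C5 and N1 on C8. On the same view, the other pairing should be mismatched at both ends. The forecaster expected that the substituted carbon at substituted nitrogen path would have the lower barrier, and it guessed a definite size for the gap.

Barriers are counted from the separated molecules; unless something else is named they are given in electronic energy, in the gas phase, at ωB97M-V/def2-TZVP//B3LYP-D3(BJ)/def2-SVP. The blind forecast that the substituted carbon at substituted nitrogen path would have the lower barrier does not hold: the barrier in electronic energy above the separated molecules at ωB97M-V/def2-TZVP//B3LYP-D3(BJ)/def2-SVP in the gas phase on the substituted carbon at substituted nitrogen path, 18.7 kcal/mol, is higher than that on the substituted carbon at terminal nitrogen path, 17.6 kcal/mol. On the size of the gap, the blind forecast of 2.5 kcal/mol for the gap by which the substituted carbon at substituted nitrogen path would lie below the other, both barriers taken in electronic energy above the separated molecules at ωB97M-V/def2-TZVP//B3LYP-D3(BJ)/def2-SVP in the gas phase, came out 3.6 kcal/mol too large.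

The next question is what the two transition states look like. On each path the reacting atoms N1, N3, N2, C5 and C8 form a ring of five atoms there; the same five atoms take part on both paths, and the difference lies in the pairing across the ring. By bond order is meant the Wiberg bond order in the IAO basis, at B3LYP-D3(BJ)/def2-SVP.

Take the substituted carbon at terminal nitrogen path, where the substituted N1 meets the methylene end C5 and the terminal N2 meets the cyano-bearing C8. In the calculation, N1-C5 at the transition state of the substituted carbon at terminal nitrogen path, 2.05 Å, is shorter than N2-C8, 2.26 Å. In terms of bond order, N1-C5 has covered 40% of the way to its product bond order at the transition state of the substituted carbon at terminal nitrogen path, and N2-C8 has covered 32% of the way to its product bond order.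

Now take the substituted carbon at substituted nitrogen path, where N1 meets C8 and N2 meets C5. Here the geometry has it that N1-C8 at the transition state of the substituted carbon at substituted nitrogen path, 2.17 Å, is longer than N2-C5, 2.01 Å. Again in terms of bond order, N1-C8 has covered 33% of the way to its product bond order at the transition state of the substituted carbon at substituted nitrogen path, and N2-C5 has covered 44% of the way to its product bond order. As for the position of these saddle points, the transition state is early in both paths.

Placed side by side, the barrier in electronic energy above the separated molecules at ωB97M-V/def2-TZVP//B3LYP-D3(BJ)/def2-SVP in the gas phase of the substituted carbon at substituted nitrogen path lies 1.1 kcal/mol above that of the substituted carbon at terminal nitrogen path. The substituted carbon at terminal nitrogen path is favoured over the substituted carbon at substituted nitrogen path, of the paths computed. Turning to the two products, the reaction energy in electronic energy between the separate, relaxed molecules of the two sides at ωB97M-V/def2-TZVP//B3LYP-D3(BJ)/def2-SVP in the gas phase on the substituted carbon at terminal nitrogen path, -27.9 kcal/mol, and that on the substituted carbon at substituted nitrogen path, -28.7 kcal/mol, are about the same. A second pair of barriers completes the comparison: the barrier in electronic energy above the separated molecules at B3LYP-D3(BJ)/def2-SVP in the gas phase on the substituted carbon at terminal nitrogen path, 11.8 kcal/mol, and that on the substituted carbon at substituted nitrogen path, 12.4 kcal/mol, are about the same.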